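A: Start with the ring as drawn, `N[c:3]1[n:5][cH:4][n:8](O)[n:1]1`. It is a five-membered ring with three nitrogens. C3 carries an amino group, N8 carries a hydroxyl group, and C4 has only its hydrogen. C4 sits between N5 and N8.

B: And the product?

A: An open chain, `N[C:3](=[N+:5]=[CH-:4])/[N:1]=[N:8]/O`. N8-C4 breaks, and nothing forms. On one side N8-N1 rises to a double bond, with the hydroxyl group still on N8. On the other side C3-N1 drops to a single bond, C3-N5 rises to a double bond, C4-N5 gains double-bond character, and C4 is drawn with a negative formal charge next to a positive N5.

B: What would one say about the path from the drawings alone?

A: The forecaster reasoned that opening the ring destroys its delocalization and that nothing in the product would pay this back. It thought the charged open chain would be a costly species. The forecaster concluded that the saddle point should look like the open chain, with the breaking bond already long there.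

B: Any pause on the way?

A: The forecaster argued that the electronic reshuffling would be tied directly to the one stretching bond, so it expected a single climb through a single saddle. For the barrier it reasoned that the loss of delocalization, with no new bond in return, should put the value above what pericyclic steps usually need.

B: Then walk the path. Conventions before anything else.

A: Two of them: energies are given in electronic energy at B3LYP-D3(BJ)/def2-SVP in the gas phase, unless something else is named, and a barrier is counted from the minimum at the reactant end of the path. Also, bond orders are Wiberg bond orders in the IAO basis.

B: Where do the atoms stand near the start of the stretch? I would look at the distance between N8 and C4.

A: That is the thing to watch: 25% into the stretch of the path in which the bonds change, the electronic energy at B3LYP-D3(BJ)/def2-SVP in the gas phase stands at 40.2 kcal/mol above the minimum at the reactant end of the path; N8-C4 is 1.75 Å long (bond order 0.91).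

B: Next I would go on to the top of the profile and look at the same pair of atoms.

A: At the top, 86% into that stretch the energy stands at 63.3 kcal/mol; N8-C4 is 2.57 Å long (bond order 0.21).

B: Is that point the saddle itself?

A: Yes, the transition state lies at 86% of the stretch of the path in which the bonds change. On the placement, the blind forecast that the transition state would be late holds: judged by how far the bond changes have come, the transition state is late.

B: And the form of the profile between the two ends?

A: The forecast that the path would run in one stage holds: the path runs in one stage.

B: Now the height of it all.

A: The ring opening has a 63.3 kcal/mol barrier in electronic energy above the minimum at the reactant end of the path at B3LYP-D3(BJ)/def2-SVP in the gas phase. A single-point energy on the same geometries yields a 70.6 kcal/mol barrier in electronic energy above the minimum at the reactant end of the path at ωB97M-V/def2-TZVP//B3LYP-D3(BJ)/def2-SVP in the gas phase.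

B: How does the number from the drawings compare?

A: For the height, the blind forecast of 47.0 kcal/mol for the barrier in electronic energy above the minimum at the reactant end of the path at B3LYP-D3(BJ)/def2-SVP in the gas phase came out 16.3 kcal/mol too low.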